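Which bonds have to be made and which broken in `Fc1ccccc1-c1cnc[c:8]([N:5]=[N+:9]=[N-:4])[n:2]1>>Fc1ccccc1-c1cnc[c:8]2[n:5][n:9][n:4][n:2]12`? As drawn, one bond forms, N2-N4, and none breaks. N2 is a ring nitrogen and sits beside C8. C8 carries the azide chain, which runs from N5 through N9 to the terminal N4. In the reactant as drawn, N9 bears the formal plus charge and N4 the formal minus charge. The other carbon beside N2 bears the fluorophenyl group, which stays as it is on both sides of the arrow. The new bond links the end of the chain to N2. The product therefore holds a five-membered ring fused to the six-membered ring that was there from the start. The step drawn here, read from left to right, is an azide-tetrazole ring closure.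

What has to be known before any energy can be trusted as a statement about this step? The reader needs to know where the structures come from. The saddle point and the minima on both sides were optimised at B3LYP-D3(BJ)/def2-SVP, and every other level here is a single point on those geometries. Three questions stand open. How high is the saddle point at the level that found it? What do the other levels give for it? And on which side of the reactant does the product lie at each of them?

The setting, unless another is named: electronic energy, B3LYP-D3(BJ)/def2-SVP, the gas phase, with a barrier measured from the reactant at its lowest located minimum. To close the ring, the molecule has to pass a barrier of 21.7 kcal/mol above the reactant at its lowest located minimum, in electronic energy at B3LYP-D3(BJ)/def2-SVP in the gas phase. A sceptic does not stop at one value. The next value to ask for brings a barrier of 21.5 kcal/mol above the reactant at its lowest located minimum, in electronic energy at M06-2X/6-31G(d)//B3LYP-D3(BJ)/def2-SVP in the gas phase. Another brings a barrier of 20.2 kcal/mol above the reactant at its lowest located minimum, in electronic energy at PBE0-D3(BJ)/def2-TZVP//B3LYP-D3(BJ)/def2-SVP in the gas phase. The last of the series brings a barrier of 23.3 kcal/mol above the reactant at its lowest located minimum, in electronic energy at ωB97X-D/def2-SVP//B3LYP-D3(BJ)/def2-SVP in the gas phase.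

Now the product, whose sign has to be read with care each time. The level of the geometry comes first, with a reaction energy of 4.7 kcal/mol between the reactant and the product, each at its lowest located minimum, in electronic energy at B3LYP-D3(BJ)/def2-SVP in the gas phase. Next stands a reaction energy of -2.3 kcal/mol between the reactant and the product, each at its lowest located minimum, in electronic energy at M06-2X/6-31G(d)//B3LYP-D3(BJ)/def2-SVP in the gas phase. After it stands a reaction energy of -1.5 kcal/mol between the reactant and the product, each at its lowest located minimum, in electronic energy at PBE0-D3(BJ)/def2-TZVP//B3LYP-D3(BJ)/def2-SVP in the gas phase. The series closes with a reaction energy of 0.6 kcal/mol between the reactant and the product, each at its lowest located minimum, in electronic energy at ωB97X-D/def2-SVP//B3LYP-D3(BJ)/def2-SVP in the gas phase.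

One thing remains to be asked of the barriers: how big is each gap from the level of the geometry, and in which direction does it run? Take the levels in the same order as before. Set against B3LYP-D3(BJ)/def2-SVP, M06-2X/6-31G(d)//B3LYP-D3(BJ)/def2-SVP moves the barrier, counted from the reactant at its lowest located minimum, by 0.2 kcal/mol: the two values count as about the same; both barriers are in electronic energy in the gas phase. Then the next. Set against B3LYP-D3(BJ)/def2-SVP, PBE0-D3(BJ)/def2-TZVP//B3LYP-D3(BJ)/def2-SVP lowers the barrier, counted from the reactant at its lowest located minimum, by 1.5 kcal/mol; both barriers are in electronic energy in the gas phase. Then the last. Set against B3LYP-D3(BJ)/def2-SVP, ωB97X-D/def2-SVP//B3LYP-D3(BJ)/def2-SVP raises the barrier, counted from the reactant at its lowest located minimum, by 1.6 kcal/mol; both barriers are in electronic energy in the gas phase.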